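Let's begin with the reactant, `COC(OC)[S@@:8]([S:4][CH2:3]C)=[O:5]`, and see which groups sit around the reacting atoms. S8 is the busy centre: it carries the doubly bonded oxygen O5, a carbon with two methoxy groups and one hydrogen, and a second sulfur, S4. S4 is bonded to C3. C3 carries a methyl group and two hydrogens, and one of these is named H3.

Here is the whole step as drawn: `COC(OC)[S@@:8]([S:4][CH2:3]C)=[O:5]>>C[CH:3]=[S:4].COC(OC)[S:8][OH:5]`.

The step drawn here, read from left to right, is a syn elimination of a thiosulfinate over five centres, giving a thiocarbonyl compound and a sulfenic acid.

What must change? Compare the two sides for yourself. On the right, the former H3 sits on O5, so H3-O5 forms and H3-C3 breaks. S4-S8 breaks as well, and you are left with two molecules, `C[CH:3]=[S:4]` and `COC(OC)[S:8][OH:5]`. On the left C3-S4 is a single bond; on the right it has become a double bond. S8-O5 drops to a single bond. At the transition state H3, C3, S4, S8 and O5 form a ring of five atoms.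

You need two conventions for what comes next. The level is B3LYP-D3(BJ)/def2-SVP in the gas phase, the energies are given in electronic energy and a barrier is counted from the minimum at the reactant end of the path, unless something else is named. The bond orders are of Wiberg's kind, in the IAO basis and the charges are IAO charges. The path runs in one stage.

Now walk along it with me. Keep your eye on H3, caught between C3 and O5, and on S4-S8: once 50% of the stretch of the path in which the bonds change lies behind, the electronic energy at B3LYP-D3(BJ)/def2-SVP in the gas phase has come to 16.3 kcal/mol above the minimum at the reactant end of the path; H3-O5 measures 1.27 Å (bond order 0.40), H3-C3 measures 1.32 Å (0.48), S4-S8 measures 2.59 Å (0.43).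

Where does the transition state lie? 51% of the stretch of the path in which the bonds change lies before the transition state. How high is it? The calculation gives a barrier that comes to 16.5 kcal/mol above the minimum at the reactant end of the path, in electronic energy at B3LYP-D3(BJ)/def2-SVP in the gas phase. Set beside it, you have a barrier that comes to 28.0 kcal/mol above the minimum at the reactant end of the path, in electronic energy at ωB97M-V/def2-TZVP//B3LYP-D3(BJ)/def2-SVP in the gas phase.

And how far have the bonds come at that saddle point? Early or late is judged here by the bond orders: on average the three forming and breaking bonds have come 54% of their way at the transition state (early under 40%, late over 60%), which makes it central; the place on the way, in per cent of the stretch, is a second measure.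

Do H3-C3 and H3-O5 change together or one after the other? Along the path H3-C3 and H3-O5 change together. And what about S4-S8? S4-S8 reaches half of its change at 51% of the stretch of the path in which the bonds change.

Now read H3-O5, H3-C3 and S4-S8 once again: once 99% of the stretch of the path in which the bonds change lies behind, the electronic energy at B3LYP-D3(BJ)/def2-SVP in the gas phase has come to 8.0 kcal/mol above the minimum at the reactant end of the path; H3-O5 measures 0.99 Å (bond order 0.80), H3-C3 measures 2.04 Å (0.05), S4-S8 measures 2.93 Å (0.12). For the step as a whole, the calculation arrives at a reaction energy that comes to 6.9 kcal/mol between the minima at the two ends of the path, in electronic energy at B3LYP-D3(BJ)/def2-SVP in the gas phase. Oxidised sulfur needs a larger basis than def2-SVP. This step's reaction energy is better taken from ωB97M-V/def2-TZVP, which on the same geometries gives +15.0 kcal/mol.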